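`C[C@@:8]1(C(F)F)[CH:7]=[CH:5][O:3]1>>C/[C:8](C(F)F)=[CH:7]/[CH:5]=[O:3]`

`C[C@:8]1(c2cc(F)cc(F)c2)[CH:7]=[CH:5][O:3]1>>C/[C:8](c1cc(F)cc(F)c1)=[CH:7]/[CH:5]=[O:3]`

The two reactions shown share their class: either one, taken from left to right as drawn, is a four-electron ring opening of a 2H-oxete.

Same in both members: the left-hand side has a single four-membered ring with one oxygen and three carbons, and the right-hand side has an open chain ending in an aldehyde. Reading the ring from the oxygen, O3 is bonded to C5, C5 is double-bonded to C7, C7 is bonded to C8, and C8 is bonded back to O3. C8 also carries a methyl group in both. The bond changes are identical for the two reactions, so one telling will do. O3-C8 breaks, so the right-hand side has no oxete ring. O3-C5 rises to a double bond, and that is the aldehyde carbonyl. C7-C8 rises to a double bond. C5-C7 drops to a single bond. The one group that changes from member to member: a difluoromethyl group in the difluoromethyl member, a 3,5-difluorophenyl group in the 3,5-difluorophenyl member. It is attached directly to C8, an atom whose bonds change, on both sides. On the left-hand side C8 is the ring carbon bonded to O3 and C7; on the right-hand side C8 is the alkene carbon of the C7-C8 double bond.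

Lower means more negative or less positive, and a lower member is named only where the two differ by more than 1.0 kcal/mol; one definition serves both members: right-hand side less left-hand side, taken between the reactant and the product, each at its lowest located minimum; reactants and products keep the structures optimised at B3LYP-D3(BJ)/def2-SVP, where their harmonic frequencies are computed as well; the reaction energies compared come from the single level B3LYP-D3(BJ)/def2-SVP, for the gas phase; in the free energies the temperature is 298.15 K and each molecule is an ideal gas at 1 atm. Taken in electronic energy, the reaction energy is -24.9 kcal/mol in the difluoromethyl member's case and -27.6 kcal/mol in the 3,5-difluorophenyl member's: the 3,5-difluorophenyl member is lower in reaction energy by 2.7 kcal/mol. In free energy, -26.5 kcal/mol is computed as the reaction energy of the difluoromethyl member, -28.9 kcal/mol as that of the 3,5-difluorophenyl member: a difference of 2.4 kcal/mol, and the 3,5-difluorophenyl member lies lower. On paper, the 3,5-difluorophenyl member's reaction forwards and the difluoromethyl member's backwards add up to an exchange, whose energy is the 3,5-difluorophenyl member's reaction energy less the difluoromethyl member's. The difluoromethyl member's reaction energy shifts by -1.6 kcal/mol between electronic energy and free energy; the 3,5-difluorophenyl member's shifts by -1.3 kcal/mol: the difference goes from -2.7 kcal/mol to -2.4 kcal/mol, a change of 0.3 kcal/mol. For this class the count runs over 368 pairs, which draw on 264 reactions: a reaction energy shifts by 1.4 kcal/mol in the median, a difference by 0.4 kcal/mol (sizes only); eight in ten differences change by 0.7 kcal/mol at most; a lower member can be named in electronic energy in 303 pairs: in free energy the same member is lower in 290, the other in none, and the call is too close in 13; that count includes this pair. In the case of one more pair from this class, take the difference in free energy to be its value in electronic energy: within 0.7 kcal/mol of that value eight times out of ten; the lower member stays the lower in 290 of 303 pairs that can be ranked; single reaction energies are shifted at least twice as much, 1.4 kcal/mol against 0.4 kcal/mol in the median; the 0.7 kcal/mol reflects how the differences scatter, not how accurate the harmonic treatment is. In this pair the difference changes by 0.3 kcal/mol, within the rule's 0.7 kcal/mol; in electronic energy as in free energy, the lower reaction energy belongs to the 3,5-difluorophenyl member.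

How often such an estimate holds was counted on some computed cases of the class; for further cases it may hold less often.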